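The forecaster judged that the molecule on the left of the drawing had no acceptor group to stabilise its charges and would be very rich in electrons. The step as drawn is `C=C/[CH:1]=[N+:7](/C)[CH2-:6].CO[C:3]#[CH:9]>>C=C[C@H:1]1[N:7](C)[CH2:6][C:3](OC)=[CH:9]1`. The step drawn here, read from left to right, is a 1,3-dipolar cycloaddition of an azomethine ylide to an alkyne. Partner A is `C=C/[CH:1]=[N+:7](\[CH2-:6])C`, which bears C1, C6 and N7, and partner B is `[CH:9]#[C:3]OC`, which bears C3 and C9. Two bonds form, C1-C9 and C6-C3, and they close a ring of five atoms in the product. C1 carries the vinyl group and C6 is a bare methylene end. C3 bears the methoxy group and C9 is the alkyne carbon with the hydrogen.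

The forecaster reasoned that the methoxy group would make partner B electron-rich as well. The match of frontier orbitals should then be poorer than with an alkyne bearing an acceptor group. The forecaster still judged this kind of dipole reactive by nature and an alkyne a compact partner. The forecaster concluded that the barrier would be settled by these two opposing pulls.

The two new bonds should not grow evenly. Negative charge should sit most firmly on the bare methylene end C6, and the vinyl group should spread the charge on C1. The forecaster reasoned that the vinyl group would also push C1-C9 longer. On partner B, the methoxy group should make C9 the electron-rich end and C3 the electron-poor end. The forecaster concluded that C6 with C3 would be the strongest pairing and that this bond would be considerably more advanced at the transition state, while C1-C9 should trail it. Two new single bonds at the cost of two pi bonds should make the step strongly exothermic, so the forecaster expected an early transition state with both new bonds still long.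

Now the energies. Unless something else is named, barriers are counted from the separated molecules and given in enthalpy, in the gas phase, at ωB97M-V/def2-TZVP//B3LYP-D3(BJ)/def2-SVP. The step as a whole comes with a -89.5 kcal/mol reaction energy at ωB97M-V/def2-TZVP//B3LYP-D3(BJ)/def2-SVP in the gas phase, in enthalpy, between the separate, relaxed molecules of the two sides. Once the partners have met, the climb comes out as a barrier of 4.1 kcal/mol at ωB97M-V/def2-TZVP//B3LYP-D3(BJ)/def2-SVP in the gas phase, in enthalpy, above the complex of the two partners. Next comes a barrier of 1.3 kcal/mol at ωB97M-V/def2-TZVP//B3LYP-D3(BJ)/def2-SVP in the gas phase, in enthalpy, above the separated molecules. The blind forecast of 12.0 kcal/mol for the barrier in enthalpy above the separated molecules at ωB97M-V/def2-TZVP//B3LYP-D3(BJ)/def2-SVP in the gas phase turned out 10.7 kcal/mol too high.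

Then the geometry. The optimised saddle point has C6-C3 at 2.33 Å at the transition state. The forecast of 2.15 Å for C6-C3 turned out 0.18 Å too short. The other new bond stands at C1-C9 at 2.80 Å. The forecast of 2.45 Å for C1-C9 turned out 0.35 Å too short. For scale, the finished ring has C6-C3 at 1.50 Å at the product end of the path and C1-C9 at 1.51 Å. The saddle point also has a single imaginary frequency of 264i cm-1. In that mode, C6-C3 makes up 88% of the stretching of the two forming bonds in the imaginary mode, and C1-C9 makes up 12% of the stretching of the two forming bonds in the imaginary mode.

Getting each partner ready for bonding has a price: the electronic distortion energy of partner B at B3LYP-D3(BJ)/def2-SVP in the gas phase, 6.6 kcal/mol, is larger than that of partner A, 3.7 kcal/mol. Against that stands an electronic interaction energy of -11.5 kcal/mol between the two distorted partners at the transition state at B3LYP-D3(BJ)/def2-SVP in the gas phase. Along the way, the path runs in two stages through a single transition state, with no minimum between them.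

How far has the bonding come at the saddle point? Bond orders are Wiberg bond orders in the IAO basis and charges are IAO charges, at B3LYP-D3(BJ)/def2-SVP. Partner A has given up 0.14 e of charge at the transition state, and partner B has taken up 0.14 e of charge at the transition state. The new bonds show C6-C3 with a bond order of 0.22 at the transition state and C1-C9 with a bond order of 0.13. The bonds of the starting molecules carry C1-N7 with a bond order of 1.31, N7-C6 with a bond order of 1.33 and C9-C3 with a bond order of 2.55. In terms of progress, C6-C3 stands at 21% of its change in bond order, and C1-C9 stands at 12% of its change in bond order. The two forming bonds have made 17% of their change in bond order on average, with a synchronicity of 0.73 at the transition state. The blind forecast that the transition state would be early holds: the saddle point is early.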